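The forecaster had the drawings of the two molecules in front of it, plus the bonds that change, and no number from the calculation: no energy, no distance, no bond order. That is roughly where a chemist stands when sketching a new reaction on the back of an envelope. Partner A is `C/[N:5]=[N+:7](/C)[O-:1]`, which bears O1, N5 and N7, and partner B is `[CH2:3]=[CH:4]C`, which bears C3 and C4.

In partner A, N5 carries a methyl group and is double-bonded to N7. N7 carries the second methyl group and O1, and the drawing puts a formal plus charge on N7 and a formal minus charge on O1. Partner B has a methyl group on C4 and a methylene end at C3. Two new bonds form, N5-C4 and O1-C3. N5-N7 drops to a single bond, and C4-C3 drops to a single bond. The drawn product is a five-membered ring of O1, N7, N5, C4 and C3, with all three methyl groups still in place.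

The forecaster pictured partner A as a dipole with N5 and O1 as its two reacting ends. It expected a concerted addition of that dipole across the double bond of partner B. The forecaster argued that the nitrogen-nitrogen double bond would be reluctant to give up its pi character. It thought that the oxygen end would be a poor nucleophile toward a plain alkene. It reasoned that partner B would pair poorly with either frontier orbital of the dipole. The forecaster concluded that the step would be sluggish and that its barrier would show this.

On the two new bonds, the forecaster expected an uneven transition state. The forecaster reasoned that C3 would have the larger orbital coefficient and would be the easier carbon to reach. It expected O1-C3 to be further along for that reason. It expected N5-C4 to trail, because that bond would form at a secondary carbon next to a nitrogen bearing a methyl group. It thought that N5-C4 would be the longer of the two at the transition state. The forecaster also assumed that both bonds would still be some way from their final lengths. It expected the pi systems to be partly disrupted at that point, and the transition state to be central.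

Now to the calculation, beginning with the price of the step. For the energies, barriers are counted from the separated molecules; unless something else is named they are given in electronic energy, in the gas phase, at B3LYP-D3(BJ)/def2-TZVP//B3LYP-D3(BJ)/def2-SVP. A first look comes from splitting the barrier into its parts. The 29.6 kcal/mol of electronic energy to distort partner A, the 12.4 kcal/mol of electronic energy to distort partner B and the electronic interaction energy of -17.4 kcal/mol between them add up to the barrier of 24.6 kcal/mol in electronic energy above the separated molecules at B3LYP-D3(BJ)/def2-SVP in the gas phase. Side by side, the electronic distortion energy of partner B at B3LYP-D3(BJ)/def2-SVP in the gas phase, 12.4 kcal/mol, is smaller than that of partner A, 29.6 kcal/mol. The calculation's final figure for the climb is a 29.2 kcal/mol barrier in electronic energy above the separated molecules at B3LYP-D3(BJ)/def2-TZVP//B3LYP-D3(BJ)/def2-SVP in the gas phase. The blind forecast of 21.0 kcal/mol for the barrier in electronic energy above the separated molecules at B3LYP-D3(BJ)/def2-TZVP//B3LYP-D3(BJ)/def2-SVP in the gas phase lies 8.2 kcal/mol under the calculated value. For the step as a whole, the computed result is a reaction energy of -6.4 kcal/mol in electronic energy between the separate, relaxed molecules of the two sides at B3LYP-D3(BJ)/def2-TZVP//B3LYP-D3(BJ)/def2-SVP in the gas phase.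

With the price settled, a chemist next asks about the geometry at the top of the climb. The nitrogen side of the optimised structure has an N5-C4 distance of 2.05 Å at the transition state. The forecast of 2.30 Å for N5-C4 is 0.25 Å longer than the calculated value. On the oxygen side, the computed structure has an O1-C3 distance of 1.99 Å. The forecast of 2.02 Å for O1-C3 is 0.03 Å longer than the calculated value and counts as a hit. For scale, the finished ring has an N5-C4 distance of 1.48 Å at the product end of the path and an O1-C3 distance of 1.42 Å.

Charges are IAO charges and bond orders are Wiberg bond orders in the IAO basis, at B3LYP-D3(BJ)/def2-SVP. These numbers tell how far each change has run. The new bonds show N5-C4 with a bond order of 0.46 at the transition state and O1-C3 with a bond order of 0.45. The other three changing bonds show N5-N7 with a bond order of 1.28, C4-C3 with a bond order of 1.42 and N7-O1 with a bond order of 1.21; the last is drawn as a single bond before and after the step, but its computed order changes. The path has a single stage, and along the path N5-C4 and O1-C3 change together. The computed structure has a synchronicity of 0.99 at the transition state. N5-C4 stands at 47% of its change in bond order at the transition state, and O1-C3 stands at 46% of its change in bond order. The two new bonds are thus more evenly advanced than the forecaster expected. On average the two forming bonds stand at 47% of their change in bond order. The blind forecast that the transition state would be central holds: this is a central transition state. B3LYP-D3(BJ)/def2-TZVP puts this step's reaction energy too high: on the same geometries ωB97M-V/def2-TZVP gives -15.8 kcal/mol. ωB97M-V/def2-TZVP also gives this step a barrier of 29.9 kcal/mol, though there it is not clearly the better level.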